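In `CO[C:4]1=[C:7](c2ccncc2)[C@H:8]2CC[C@@H:1]1[C:6]2=[O:2]>>CO[C:4]1=[CH:1]CC[CH:8]=[C:7]1c1ccncc1.[C-:6]#[O+:2]` two bonds must break, C8-C6 and C1-C6, and no pair of atoms becomes newly bonded; C6, the carbonyl carbon that carries O2, leaves with that oxygen as carbon monoxide, bonded to O2 alone. The reactant is a cyclic ketone in which C6 links C8 and C1, two ring carbons that each carry one hydrogen. C8 and C1 are joined to each other in two other ways: through two methylene groups, and through C7 and C4, which share a double bond. C4, the neighbour of C1, bears a methoxy group. C7, the neighbour of C8, bears a pyridine ring, attached through the ring carbon opposite the nitrogen. The other product is a diene: in the same step C8-C7 rises to a double bond, C4-C1 rises to a double bond, and C7-C4 drops to a single bond between them, while C6-O2 rises to a triple bond in the carbon monoxide. C8 now bears its hydrogen, a methylene group and the double bond to C7; C1 bears its hydrogen, a methylene group and the double bond to C4.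

A card (the numbers of one class's reactions, counted together) of this reaction's class rests on 33 reactions that we have computed ourselves; each is, as drawn, a cheletropic loss of carbon monoxide from a cyclic ketone to a diene; these reactions all start from a 7-norbornenone with groups on both carbons of the double bond; they have 15 to 19 non-hydrogen atoms in all. Electronic energies throughout, at ωB97M-V/def2-TZVP//B3LYP-D3(BJ)/def2-SVP in the gas phase; barriers are measured from the minimum at the reactant end of the path. 38.1 kcal/mol is the card's median barrier, and 35.6 kcal/mol to 39.3 kcal/mol holds eight of ten of its barriers. On its own members, one left out at a time, the card's estimate errs by 1.2 kcal/mol on the mean and stays within two kcal/mol for 82% of them. The other members' median gives this reaction 38.1 kcal/mol. Computed, this reaction's barrier comes to 39.7 kcal/mol. This reaction's barrier falls over the upper end of the span of eight of ten of the card's barriers. The estimate came out 1.6 kcal/mol too low, a miss larger than the card's mean error of 1.2 kcal/mol. The card tells the two breaking bonds by their length: in each of its reactions the shorter one and the longer one; at the saddle point, for the shorter breaking bond (C8-C6 here) eight of ten of the card's reactions have 1.96 Å to 2.10 Å, the card estimates 2.05 Å, and the calculation gives 2.03 Å; for the longer breaking bond (C1-C6 here) eight of ten of the card's reactions have 2.11 Å to 2.27 Å, the card estimates 2.15 Å, and the calculation gives 2.17 Å.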